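What do we mean by "the barrier" of this step, and how high is it?

Start with the groups on the reacting atoms in `C[c:3]1[n:10][n:4][cH:5][n:2][n:11]1.CO/[CH:9]=[CH:6]/C#N>>CO[C@H:9]1[C@:3]2(C)[N:10]=[N:4][C@@H:5]([N:2]=[N:11]2)[C@@H:6]1C#N`. In the ring, C3 carries a methyl group and C5 carries a hydrogen. C3 stands between N10 and N11, and C5 stands between N4 and N2. In the alkene, C9 bears a methoxy group and C6 bears a cyano group. Two bonds form, C3-C9 and C5-C6. C9-C6 drops to a single bond, and in the drawn product N10-N4 and N11-N2 are double bonds.

As drawn, from left to right, this step is a Diels-Alder reaction of an azine with an alkene.

From the structures alone, one would expect the ring to be the electron-poor partner that wants a nucleophilic alkene. The forecaster reasoned that the methoxy group should be the main activating influence and the cyano group a mild brake. The forecaster thought that the weak donor on the ring would keep it reactive. The forecaster expected a barrier between those of an ordinary alkene and a plain enol ether. For the overall energy, the forecaster reasoned that two strong sigma bonds would form at the cost of one carbon-carbon pi bond and the weak stabilisation of the ring. The adduct with its two azo units should then sit clearly below the separated molecules.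

Now to your question. One saddle point can carry several correct numbers, so we begin by fixing a convention: here the level is ωB97M-V/def2-TZVP//B3LYP-D3(BJ)/def2-SVP in the gas phase, energies are told in electronic energy and a barrier is measured from the separated molecules, save where something else is named.

On that footing, the calculation gives a barrier of 22.9 kcal/mol above the separated molecules, in electronic energy at ωB97M-V/def2-TZVP//B3LYP-D3(BJ)/def2-SVP in the gas phase.

The blind forecast of 20.0 kcal/mol for the barrier in electronic energy above the separated molecules at ωB97M-V/def2-TZVP//B3LYP-D3(BJ)/def2-SVP in the gas phase was 2.9 kcal/mol too low.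

Now keep the geometries and change the method: with the saddle point and the minima on both sides kept as optimised at B3LYP-D3(BJ)/def2-SVP, the barrier in electronic energy above the separated molecules in the gas phase comes to 18.2 kcal/mol at B3LYP-D3(BJ)/def2-SVP, 28.2 kcal/mol at B3LYP/6-31G(d), 23.0 kcal/mol at M06-2X/def2-TZVP, 21.1 kcal/mol at ωB97X-D/def2-SVP and 22.9 kcal/mol at ωB97M-V/def2-TZVP.

Set against the geometry's own level, going from B3LYP-D3(BJ)/def2-SVP to B3LYP/6-31G(d)//B3LYP-D3(BJ)/def2-SVP, in electronic energy in the gas phase, raises the barrier, counted from the separated molecules, by 10.0 kcal/mol.

In the same comparison, going from B3LYP-D3(BJ)/def2-SVP to M06-2X/def2-TZVP//B3LYP-D3(BJ)/def2-SVP, in electronic energy in the gas phase, raises the barrier, counted from the separated molecules, by 4.8 kcal/mol.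

Finally, going from B3LYP-D3(BJ)/def2-SVP to ωB97X-D/def2-SVP//B3LYP-D3(BJ)/def2-SVP, in electronic energy in the gas phase, raises the barrier, counted from the separated molecules, by 2.9 kcal/mol.

That leaves the question of where the step leads.

The path ends with a reaction energy that comes to -5.6 kcal/mol between the minima at the two ends of the path, in electronic energy at ωB97M-V/def2-TZVP//B3LYP-D3(BJ)/def2-SVP in the gas phase.

The same path also carries a reaction energy that comes to 1.3 kcal/mol between the minima at the two ends of the path, in electronic energy at B3LYP-D3(BJ)/def2-SVP in the gas phase.

The step also comes with a reaction energy that comes to -13.8 kcal/mol between the separate, relaxed molecules of the two sides, in electronic energy at ωB97M-V/def2-TZVP//B3LYP-D3(BJ)/def2-SVP in the gas phase.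

The blind forecast of -22.0 kcal/mol for the reaction energy in electronic energy between the separate, relaxed molecules of the two sides at ωB97M-V/def2-TZVP//B3LYP-D3(BJ)/def2-SVP in the gas phase was 8.2 kcal/mol too low.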